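For the step `Clc1ccccc1[N+:9]([CH-:3][CH:8]=[CH2:5])=[CH2:7]>>Clc1ccccc1[N:9]1[CH:3]=[CH:8][CH2:5][CH2:7]1`, which bonds change, where does the transition state lie between the two ends of the path, and how high is the barrier?

N9 carries a phenyl ring with chlorine on the ring carbon next to the point of attachment. N9 also holds the methylene end C7 through a double bond and C3 through a single bond. N9 bears the formal plus charge and C3 the formal minus charge. C3 is joined to C8, and C8 is double-bonded to the second methylene end, C5. Neither C7 nor C5 carries any group besides its hydrogens.

The step drawn here, read from left to right, is a 1,5-electrocyclisation of a C-vinyl azomethine ylide.

The product contains a five-membered ring of one nitrogen and four carbons, and it has no formal charges. One new bond forms: C7-C5. Three further bonds change in the same step: N9-C7 drops to a single bond, C8-C5 drops to a single bond, and C3-C8 rises to a double bond. The chlorine-bearing ring stays as drawn.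

How far has the closing bond come at the transition state, and how far have the other three moved? By bond order is meant the Wiberg bond order in the IAO basis, by charge the IAO charge, at B3LYP-D3(BJ)/def2-SVP. The optimised transition state has C7-C5 measuring 2.50 Å at the transition state, and the product has C7-C5 measuring 1.55 Å at the product end of the path. The closing bond shows C7-C5 with a bond order of 0.43 at the transition state, and C7-C5 has covered 31% of the way to its product bond order. The other three bonds show N9-C7 with a bond order of 1.27, C8-C5 with a bond order of 1.46 and C3-C8 with a bond order of 1.49. The saddle point is early, and along the path the bonds change in one stage.

What charges do the two closing carbons hold on the way there? The calculation places -0.32 e on C7 at the reactant end of the path, then -0.27 e on C7 at the transition state. The other end has -0.35 e on C5 at the reactant end of the path, then -0.34 e on C5 at the transition state.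

How high is the climb to this point? Unless something else is named, an energy here is an electronic energy with zero-point energy at ωB97M-V/def2-TZVP on geometries from B3LYP-D3(BJ)/def2-SVP in the gas phase, and a barrier is counted from the minimum at the reactant end of the path. For this ring closure the calculation gives a barrier of 8.8 kcal/mol in electronic energy with zero-point energy above the minimum at the reactant end of the path at ωB97M-V/def2-TZVP//B3LYP-D3(BJ)/def2-SVP in the gas phase.

Does a surrounding medium shift this barrier? Going from the gas phase to the SMD (solvation model based on density) continuum model of acetonitrile at B3LYP-D3(BJ)/def2-SVP, in electronic energy, moves the barrier, counted from the reactant at its lowest located minimum, by 0.1 kcal/mol, which counts as about the same.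

Where does the step end? The path closes with a reaction energy in electronic energy with zero-point energy between the minima at the two ends of the path at ωB97M-V/def2-TZVP//B3LYP-D3(BJ)/def2-SVP in the gas phase that comes to -44.6 kcal/mol.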